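Drawn out, the first reaction is `C[CH:10]([NH2:1])[CH2:6][CH:13]=O>>C[CH:10]=[CH2:6].O=[CH:13][NH2:1]` and the second reaction is `C[C:14]#[C:11][CH2:8][CH2:3][CH3:9]>>[CH2:9]=[CH2:3].C[CH:14]=[C:11]=[CH2:8]`.

Between the amino aldehyde that comes apart into propene and formamide and the hexyne that comes apart into ethene and an allene, which has the higher electronic barrier, and how far apart do the two free-energy barriers lie?

The first reaction starts from an amino aldehyde built on a chain of four carbons. The aldehyde carbon C13 stands at one end of the chain and carries the oxygen. The methylene carbon C6 links C13 to C10. C10 bears the amino nitrogen N1 and a methyl group, and that methyl group closes the chain at its other end.

N1-C13 forms, joining the nitrogen to the aldehyde carbon. C6-C13 breaks, which cuts the aldehyde carbon off the chain. C10-N1 breaks, which takes the nitrogen off the carbon that bore it. The amino group thus moves from C10 to C13. C10-C6 rises to a double bond. At the transition state the reacting atoms N1, C10, C6 and C13 form a ring of four atoms. Every hydrogen stays on the atom that bears it in the reactant, at N1, C13, C6, C10 and the methyl group alike. What stands at the end and was absent at the start is an amide, formamide, in which C13 holds its oxygen and the nitrogen, and an alkene, propene, in which C10 and C6 are doubly bonded and the methyl group stays on C10.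

The second reaction starts from a hexyne, a chain of six carbons with a triple bond between C14 and C11. A methyl group sits on C14. On the other side of the triple bond, C11 carries a propyl arm made of the methylene carbon C8, the methylene carbon C3 and the methyl carbon C9. One of the hydrogens on C9 is named H9.

C9-H9 breaks and C14-H9 forms, so this hydrogen ends on the alkyne carbon that bears the methyl group. C3-C8 breaks, which cuts the propyl arm in two. C9-C3 rises to a double bond, and these two carbons are the ethene of the product side. C8-C11 rises to a double bond, and C11-C14 drops to a double bond. The triple bond is gone, and C8, C11 and C14 stand in a row joined by double bonds: an allene, with the methyl group still on C14. At the transition state the reacting atoms H9, C14, C11, C8, C3 and C9 form a ring of six atoms.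

The two drawings have some things in common. In each, one bond forms and two break, a carbon-carbon bond of the chain is among those that break, and a carbon-carbon double bond stands at the end that the reactant lacks. They part in much else. The chain of the first reaction holds an amino group and an aldehyde group and has no multiple bond between carbons. The chain of the second reaction holds carbon and hydrogen alone and has a triple bond. The atom that changes its partner is a nitrogen in the first reaction and a hydrogen in the second.

Across the pair, one or more of the bonds that form or break in the second reaction end at a hydrogen atom, in the first reaction none does; both start from one molecule and end as more than one; the two are paired because their electronic barriers lie within 5.0 kcal/mol, their heavy atoms within three, they share no molecule and are not of one class.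

The level is ωB97M-V/def2-TZVP on geometries from B3LYP-D3(BJ)/def2-SVP in the gas phase throughout; each barrier is counted from the minimum at the reactant end of the path. Zero-point and thermal terms come from a frequency calculation at B3LYP-D3(BJ)/def2-SVP, at 298.15 K.

The barrier of the first reaction, kind by kind, in kcal/mol: 61.8 (electronic energy), 60.1 (with zero-point energy), 59.8 (enthalpy), 60.7 (free energy, harmonic, 1 atm), 60.6 (free energy, low modes after Grimme, 1 M).

The second reaction's barrier in kcal/mol: electronic energy 63.3; with zero-point energy 58.9; enthalpy 58.5; free energy (harmonic, 1 atm) 60.5; free energy (low modes after Grimme, 1 M) 59.7.

Moving the standard state from 1 atm to 1 M leaves both free-energy barriers as they are: in each reaction one species goes in and one saddle point comes out. Apart from the standard state, the last step moves the first reaction's barrier by about -0.1 and the second's by about -0.7 kcal/mol: the low modes' treatment after Grimme.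

The second reaction's barrier is the higher by 1.5 kcal/mol in electronic energy; in free energy (low modes after Grimme, 1 M) no more than 1.0 kcal/mol lies between the two. Zero-point energy gives +2.7, the step to enthalpy +0.1, the step to free energy -1.1 and the last step +0.7 kcal/mol to the first reaction's barrier less the second's: in sum +2.4 kcal/mol, from -1.5 kcal/mol in electronic energy to +0.9 kcal/mol in free energy (low modes after Grimme, 1 M); a plus raises the first reaction's barrier against the second's. Of the four steps zero-point energy moves the gap most; among pairs of this kind (a hydrogen at the changing bonds in one reaction alone; both from one molecule to more than one) chosen as this one is, computed alike, in which one step leads at all, it is that step in 81 of every 100; the parts of zero-point energy and of the step to free energy have opposite signs. Adding zero-point energy moves the second reaction's barrier by -4.4 and the first reaction's by -1.7 kcal/mol: the second reaction's step is the lower.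

C9-H9 sits in the methyl group at the saturated end of the hexyne chain.

As drawn, the first reaction starts with nine bonds to hydrogen, the second with ten. Above 2,500 cm-1 the first reaction has nine modes in the reactant and nine at the saddle point, the second ten and nine; in both the first count equals the number of bonds to hydrogen atoms; C9-H9, the one bond to hydrogen that breaks in the second reaction, stands beside one such mode that is missing at its saddle point; the first reaction has no bond to hydrogen that breaks and keeps every such mode. Of the two zero-point steps the modes above 2,500 cm-1 give +0.3 in the first reaction and -3.5 kcal/mol in the second, the lower in the second reaction; all other modes together give -2.0 in the first and -0.9 kcal/mol in the second. As in 82 of 100 pairs of this kind, the reaction with a hydrogen among the atoms whose bonds form or break has the lower zero-point step; this share is counted over all pairs of the kind, and asks only which zero-point step is the lower. Stretches of bonds to hydrogen make up the modes above 2,500 cm-1; the second reaction's saddle point has one such stretch fewer than the reactant, that of the bond to hydrogen that breaks, and that stretch's zero-point energy comes off the barrier; the modes above 2,500 cm-1 put 3.8 kcal/mol between the two zero-point steps, and all other modes together close 1.1 kcal/mol of that gap again.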